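The fluoro member: `O=[C:8]=[CH:5]F.C1CO[CH:9]=[CH:3]C1>>O=[C:8]1[C@H:5](F)[C@H:3]2CCCO[C@@H:9]12`. The chloro member: `O=[C:8]=[CH:5]Cl.C1CO[CH:9]=[CH:3]C1>>O=[C:8]1[C@H:5](Cl)[C@H:3]2CCCO[C@@H:9]12`. The two reactions shown share their class: either one, taken from left to right as drawn, is a [2+2] cycloaddition of a ketene with an alkene to a cyclobutanone.

Both the fluoro member and the chloro member take the same partner on the left-hand side: a six-membered ring with one oxygen atom and one carbon-carbon double bond. That double bond joins C9 and C3, and C9 is the carbon that carries the ring oxygen. The other molecule on the left is a ketene, in which C8 holds the carbonyl oxygen and is doubly bonded to C5. The right-hand side of each reaction is a single molecule, a cyclobutanone fused to the oxygen ring. It has two bonds that the left-hand side lacks: C5-C3 and C8-C9 form. Two double bonds are gone: C5-C8 drops to a single bond, and C9-C3 drops to a single bond. The one group that is changed is the halogen: fluorine in the fluoro member, chlorine in the chloro member. On the left-hand side it sits on the ketene carbon C5, beside one hydrogen. On the right-hand side it sits on C5 as well, now a ring carbon bonded to C8 and C3. C5 is one of the atoms whose bonds change, and the group stands directly on it on both sides.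

One definition serves both members: right-hand side less left-hand side, taken between the separate, relaxed molecules of the two sides; reactants and products keep the structures optimised at B3LYP-D3(BJ)/def2-SVP, where their harmonic frequencies are computed as well; only the kind of energy changes; level and medium stay B3LYP-D3(BJ)/def2-SVP and the gas phase; a difference of 1.0 kcal/mol or less is too close to call; above that, the lower reaction energy is the more negative or less positive one; the conditions behind a free energy are an ideal gas at 1 atm for each molecule, and 298.15 K; both reactions join two molecules into one; the entropy lost with the free motion of two molecules enters only the free energy, with a plus sign. In electronic energy the reaction energy of the fluoro member is -33.7 kcal/mol and that of the chloro member -27.1 kcal/mol: a difference of 6.6 kcal/mol, and the fluoro member lies lower. Taken in free energy, the reaction energy is -16.7 kcal/mol in the fluoro member's case and -10.2 kcal/mol in the chloro member's, so that the fluoro member lies 6.5 kcal/mol lower. The chloro member's reaction energy less the fluoro member's equals the energy of an exchange on paper, in which the chloro member's reaction runs forwards and the fluoro member's backwards. On going from electronic energy to free energy the reaction energy of the fluoro member shifts by +17.0 kcal/mol, the one of the chloro member by +16.9 kcal/mol; the difference reads +6.6 kcal/mol in electronic energy and +6.5 kcal/mol in free energy and so changes by 0.1 kcal/mol. The count for this class covers 45 pairs built from 58 reactions: the median sizes are 17.1 kcal/mol for the shift of a reaction energy and 0.4 kcal/mol for the change of a difference; in eight pairs out of ten the change stays at 0.6 kcal/mol or less; a lower member can be named in electronic energy in 39 pairs: in free energy the same member is lower in 38, the other in none, and the call is too close in 1; that count includes this pair. For one more pair from the class, the difference in free energy can be put equal to the one in electronic energy, a rule that is off by 0.6 kcal/mol or less eight times out of ten; the lower member stays the lower in 38 of 39 pairs that can be ranked; for a single reaction energy the median shift is 17.1 kcal/mol, two times the difference's 0.4 kcal/mol or more; the counts compare one setting with the other and give no verdict on the harmonic treatment. For this pair the rule is off by 0.1 kcal/mol, a miss within the 0.6 kcal/mol that covers eight pairs in ten; the fluoro member stays the lower member, in electronic energy and in free energy.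

How often such an estimate holds was counted on some computed cases of the class; for further cases it may hold less often.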